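`C1(NC(=O)c2[n:10][c:8](-[c:4]3[c:11](cc(Cl)c[cH:7]3)[Cl:5])[c:3](-[c:1]3ccc(Cl)c[cH:9]3)[n:2]2C)CCCCCC1`

We begin at the imidazole ring, the hub of this molecule. N2 carries a methyl group, and the carbon between N2 and N10 carries an amide whose nitrogen holds a cycloheptyl ring. The neighbouring carbons C3 and C8 each hold a benzene ring by a single bond: C3-C1 leads to a chlorophenyl ring, and C8-C4 leads to a dichlorophenyl ring with one chlorine para to C4. Here is the whole structure on the board: `C1(NC(=O)c2[n:10][c:8](-[c:4]3[c:11](cc(Cl)c[cH:7]3)[Cl:5])[c:3](-[c:1]3ccc(Cl)c[cH:9]3)[n:2]2C)CCCCCC1`

Coordinates and energies rest on OrbMol v2 (a neural network potential).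

Our attention goes to the bond C4-C8, the single link between the dichlorophenyl ring and the imidazole. Start and end carry one drawing, and no bond forms or breaks along the way.

The step is a biaryl-type turn through the plane.

Around C4-C8, C7 bears a hydrogen, C11 bears a chlorine, N10 is bare and C3 bears an aryl ring. Going through the plane brings C11 past N10 and C7 past C3.

We now put our questions on the board. How far do the two ring planes swing? How tight does the chlorine get against the bare nitrogen, and how does the hydrogen on C7 fare against the ring on C3? Does the joining bond feel the turn, or the angle beside it? Does the neighbouring aryl ring sit still? How tall is the saddle, and does either side come out ahead?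

We take the shape first. In the form it leaves the angle between the two ring planes is about 60°, at the transition state 0°, in the form it reaches about 60°. At the transition state the torsion angle C11-C4-C8-C3 comes to 180°. At the saddle point, where C11 meets N10, Cl5···N10 is down to 2.91 Å. Where C7 passes C3, H7···C1 closes to 2.32 Å in the transition state. C4-C8 reads 1.48 Å at the saddle point, against 1.47 Å in the form it leaves and 1.47 Å in the form it reaches. The angle C7-C4-C8 reads 119° at the saddle point, against 120° in the form it leaves and 120° in the form it reaches. A turn about C3-C1 comes with the motion.

The potential approximates ωB97M-V/def2-TZVPD.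

We turn now to the energies along this path.

Barriers start from the first minimum, in gas-phase electronic energy.

The turn crosses a saddle point 5.0 kcal/mol above the start.

The barrier is that of a single starting conformer.

The end minus the start is 0.0 kcal/mol, too little to call one the lower.

The passage with C11 facing C3 was not computed.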